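`C/[N+:4]([O-:1])=[CH:8]/c1cccs1.[CH2:5]=[CH2:3]`

Notes to self on this step. N4 carries a methyl group, a formal plus charge and O1, which carries the formal minus charge. N4 is double-bonded to C8, and C8 carries one hydrogen and a thienyl ring, attached at the ring carbon next to sulfur. The other partner, ethylene, has only hydrogens on C5 and C3.

The reaction as drawn: `C/[N+:4]([O-:1])=[CH:8]/c1cccs1.[CH2:5]=[CH2:3]>>C[N:4]1[O:1][CH2:3][CH2:5][C@@H:8]1c1cccs1`.

The step drawn here, read from left to right, is a 1,3-dipolar cycloaddition of a nitrone to an alkene.

C8-C5 forms and O1-C3 forms, while C8-N4 drops to a single bond and C5-C3 drops to a single bond. The product holds a five-membered ring with nitrogen and oxygen next to each other.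

The forecaster reasoned that the thienyl conjugation would be lost as C8 turned tetrahedral, and that this should raise the barrier slightly. The forecaster expected ethylene to give no electronic push, since it carries no substituents. The forecaster expected the frontier-orbital match to be decent but not strong. For the overall energy change, two pi bonds going to two sigma bonds should be strongly exothermic. The forecaster expected relief of the charge separation in the nitrone to add to that. The forecaster thought the lost conjugation should cost a little against it.

So how high is the barrier? Unless something else is named, barriers are counted from the complex of the two partners and given in electronic energy, in the gas phase, at ωB97M-V/def2-TZVP//B3LYP-D3(BJ)/def2-SVP.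

The climb to the saddle point comes out as a barrier of 20.6 kcal/mol at ωB97M-V/def2-TZVP//B3LYP-D3(BJ)/def2-SVP in the gas phase, in electronic energy, above the complex of the two partners. The blind forecast of 17.0 kcal/mol for the barrier in electronic energy above the complex of the two partners at ωB97M-V/def2-TZVP//B3LYP-D3(BJ)/def2-SVP in the gas phase lies 3.6 kcal/mol under the calculated value.

Now the kinds of energy, one at a time. With zero-point energy included, the step has a barrier of 21.5 kcal/mol at ωB97M-V/def2-TZVP//B3LYP-D3(BJ)/def2-SVP in the gas phase, in electronic energy with zero-point energy, above the complex of the two partners. Enthalpy gives a barrier of 20.0 kcal/mol at ωB97M-V/def2-TZVP//B3LYP-D3(BJ)/def2-SVP in the gas phase, in enthalpy, above the complex of the two partners.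

What comes next is the quantity of activation that enters the rate constant at a given temperature, with the entropy term counted in.

The harmonic treatment gives a barrier of 24.8 kcal/mol at ωB97M-V/def2-TZVP//B3LYP-D3(BJ)/def2-SVP in the gas phase, in free energy (harmonic, 1 atm), above the complex of the two partners. Changing the standard state gives a barrier of 24.8 kcal/mol at ωB97M-V/def2-TZVP//B3LYP-D3(BJ)/def2-SVP in the gas phase, in free energy (harmonic, 1 M), above the complex of the two partners. Treating the low modes after Grimme gives a barrier of 23.6 kcal/mol at ωB97M-V/def2-TZVP//B3LYP-D3(BJ)/def2-SVP in the gas phase, in free energy (low modes after Grimme, 1 atm), above the complex of the two partners. That treatment with the other standard state gives a barrier of 23.6 kcal/mol at ωB97M-V/def2-TZVP//B3LYP-D3(BJ)/def2-SVP in the gas phase, in free energy (low modes after Grimme, 1 M), above the complex of the two partners.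

Next, the electronic method, with the structures kept fixed. Level after level on the same structures (the saddle point and the minima on both sides, from B3LYP-D3(BJ)/def2-SVP), the barrier in electronic energy above the complex of the two partners in the gas phase reads 18.8 kcal/mol at B3LYP-D3(BJ)/def2-SVP, 17.8 kcal/mol at B3LYP-D3(BJ)/6-31G(d), 21.4 kcal/mol at ωB97X-D/6-311+G(d,p) and 20.6 kcal/mol at ωB97M-V/def2-TZVP. Taken one at a time, going from B3LYP-D3(BJ)/def2-SVP to B3LYP-D3(BJ)/6-31G(d)//B3LYP-D3(BJ)/def2-SVP, in electronic energy in the gas phase, moves the barrier, counted from the complex of the two partners, by 1.0 kcal/mol: the two values count as about the same. Next, going from B3LYP-D3(BJ)/def2-SVP to ωB97X-D/6-311+G(d,p)//B3LYP-D3(BJ)/def2-SVP, in electronic energy in the gas phase, raises the barrier, counted from the complex of the two partners, by 2.6 kcal/mol.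

Last, where the step leads. The path ends with a -22.4 kcal/mol reaction energy at ωB97M-V/def2-TZVP//B3LYP-D3(BJ)/def2-SVP in the gas phase, in electronic energy, between the minima at the two ends of the path. The calculation also has a -14.2 kcal/mol reaction energy at B3LYP-D3(BJ)/def2-SVP in the gas phase, in electronic energy, between the minima at the two ends of the path. The blind forecast of -35.0 kcal/mol for the reaction energy in electronic energy between the minima at the two ends of the path at ωB97M-V/def2-TZVP//B3LYP-D3(BJ)/def2-SVP in the gas phase lies 12.6 kcal/mol under the calculated value.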